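Look at the substrate as drawn, `[H]/[N:8]=[CH:2]/CC(C)[CH:4]([CH3:6])[CH2:5]N`. At one end sits an imine: C2 carries N8, and N8 carries a single hydrogen. Further along the chain stands C4, which carries the methyl carbon C6 and an aminomethyl group, with C5 as the carbon of that group. The product as drawn is `CC(C[CH:2]([NH2:8])[CH2:5]N)[CH:4]=[CH2:6]`. Reading one drawing against the other, C2-C5 and N8-H6 form, while C5-C4 and C6-H6 break, so the aminomethyl group moves from C4 to C2 and H6 moves from C6 to N8. C4-C6 rises to a double bond and C2-N8 drops to a single bond. H6, N8, C2, C5, C4 and C6 make up the ring of six atoms at the transition state.

The forecaster reasoned that the saturated carbon-carbon bond would be strong and directional. Swinging a whole alkyl fragment across should cost far more than shifting a hydrogen alone. The imine should be a modest acceptor, and the amino group on C5 should offer little help, so the barrier should lie beyond the reach of normal thermal conditions. Hydrogen should move far more readily than carbon, so C6-H6 should be well along in breaking while C5-C4 would stay largely intact. The path was expected to run in two stages, hydrogen transfer and then carbon-carbon exchange. The forecaster judged the transition state central overall, since the hydrogen would be mostly across and the carbon only partly moved.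

Energies are given in electronic energy at B3LYP-D3(BJ)/def2-SVP in the gas phase, unless something else is named, and a barrier is counted from the minimum at the reactant end of the path. Throughout, by bond order is meant the Wiberg bond order in the IAO basis. The bonds to watch are C2-C5, N8-H6, C5-C4 and C6-H6. At 2% of the stretch of the path in which the bonds change the electronic energy at B3LYP-D3(BJ)/def2-SVP in the gas phase is 34.3 kcal/mol above the minimum at the reactant end of the path, with C2-C5 at 2.65 Å (bond order 0.02), N8-H6 at 1.83 Å (0.06), C5-C4 at 1.82 Å (0.93), C6-H6 at 1.09 Å (0.88).

Where does the transition state lie? The transition state comes at 38% of the stretch of the path in which the bonds change. The blind forecast that the transition state would be central holds: judged by how far the bond changes have come at the transition state, 59% on average (under 40% early, over 60% late), the transition state is central; the per cent of the stretch says where it lies on the way, which is another measure.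

How high does the saddle point stand? The calculation gives a barrier of 94.0 kcal/mol in electronic energy above the minimum at the reactant end of the path at ωB97M-V/def2-TZVP//B3LYP-D3(BJ)/def2-SVP in the gas phase. On the path itself the climb comes out as a barrier of 84.7 kcal/mol in electronic energy above the minimum at the reactant end of the path at B3LYP-D3(BJ)/def2-SVP in the gas phase. The blind forecast of 58.0 kcal/mol for the barrier in electronic energy above the minimum at the reactant end of the path at B3LYP-D3(BJ)/def2-SVP in the gas phase was 26.7 kcal/mol too low.

Do the bonds change together or one after the other? Along the path C2-C5 lags behind C6-H6, and along the path N8-H6 changes before C2-C5. Along the path C6-H6 and N8-H6 change together. On the sequence of C6-H6 and C5-C4, the blind forecast that C6-H6 would change before C5-C4 along the path stays open: the calculation does not settle it. As for the shape of the whole path, the forecast that the path would run in two stages does not hold: along the path the bonds change in one stage.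

The atom to look at next is C5, between C2 and C4: at 75% of the stretch of the path in which the bonds change the electronic energy at B3LYP-D3(BJ)/def2-SVP in the gas phase is 64.8 kcal/mol above the minimum at the reactant end of the path, with C2-C5 at 2.23 Å (bond order 0.64), N8-H6 at 1.03 Å (0.88), C5-C4 at 2.45 Å (0.08), C6-H6 at 2.08 Å (0.03). At 75% of that stretch the path is not yet at its end: the energy there lies 56.1 kcal/mol above the minimum at the product end of the path. The step as drawn has an 8.7 kcal/mol reaction energy in electronic energy between the minima at the two ends of the path at B3LYP-D3(BJ)/def2-SVP in the gas phase.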